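What the forecaster could see was the drawn step and the bonds that change; what it could not see was any number from the calculation. The step as drawn is `C[C:9](=[O:3])[O:4][C@:2]1(C)C[C@@](c2cccc(OC(F)(F)F)c2)([C@H](O)c2ccccn2)[CH2:7]1>>C[C:9]([OH:3])=[O:4].C[C:2]1=[CH:7][C@](c2cccc(OC(F)(F)F)c2)([C@H](O)c2ccccn2)C1`. This is a loss of acetic acid from an acetate.

The reactant is a cyclobutane. C2 carries the acetate through O4, along with a methyl group, and its ring neighbour C7 is a methylene carbon bearing H7. The ring carbon opposite C2 carries a phenyl ring with a trifluoromethoxy substituent and a carbinol carbon that bears a pyridine ring. Reading across the drawing, O3-H7 forms while O4-C2 and C7-H7 break. C9-O3 drops to a single bond, C9-O4 rises to a double bond and C2-C7 becomes a double bond. In the products, the former H7 sits on O3 of acetic acid, and the four-membered ring holds a double bond between C2 and C7.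

The forecaster reasoned that O4-C2 would run well ahead of the proton transfer. It expected C2 to take on substantial cation character and the hydrogen to move late. The forecaster argued that a tertiary C2 should stabilize that charge and favour a low barrier. It thought the four-membered ring would work against this. Flattening C2 inside so small a ring should cost energy, and the developing cyclobutene should add to that cost. The forecaster concluded that the barrier should lie above that of an open-chain tertiary acetate. It reasoned that O4-C2 would be greatly stretched at the transition state and that C7-H7 would be moderately stretched.

Behind both geometries and energies stands OrbMol v2, which is a neural network potential. The potential mimics ωB97M-V in def2-TZVPD. Each electronic energy holds a correction from a small network taught on similar steps at the potential's target DFT level. Now for the energies: barriers count from the reactant-side minimum, as gas-phase electronic energy.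

The step faces a barrier that comes to 48.6 kcal/mol. The blind forecast of 46.0 kcal/mol for the barrier proved 2.6 kcal/mol too low. Next comes an energy of reaction of 12.1 kcal/mol from the first minimum to the last, with the products together as one complex. The path began from one initial conformer.

Now the transition state itself. The Wiberg bond orders come from GFN2-xTB. Around the moving hydrogen, the saddle point has O3-H7 with a bond order of 0.35 in the transition state and C7-H7 with a bond order of 0.47. In the acetate part it has C9-O3 with a bond order of 1.40 and C9-O4 with a bond order of 1.51. The remaining two bonds appear as O4-C2 with a bond order of 0.26 and C2-C7 with a bond order of 1.33.

The bond to the hydrogen on oxygen appears as O3-H7 at 1.31 Å at the saddle, and the acid product has an O3-H7 length of 0.98 Å at the path's product end.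

For the bond to the departing oxygen, the two pictures give O4-C2 at 1.45 Å at the start of the path and O4-C2 at 2.08 Å in the transition state. The forecast of 2.30 Å for O4-C2 lay 0.22 Å too long.

The ring hydrogen comes last: the reactant has a C7-H7 separation of 1.09 Å at the path's reactant end, and the saddle point has C7-H7 measuring 1.31 Å in the transition state. The guess of 1.27 Å for C7-H7 turned out 0.04 Å too short. The electronic energies include no zero-point energy, and a hydrogen moves in this step.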